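What can be read off the structures before any number is asked for? In the reactant `C[C:3](C)=[N:2][NH:5]O`, C3 carries two methyl groups and is drawn with a double bond to N2. N2 is bonded to N5, and N5 bears a hydroxyl group and the hydrogen H5. In the product `[H]/[O+]=[N:5]/[NH:2][C-:3](C)C`, the former H5 stands on N2, N5 is drawn with a double bond to a positively charged oxygen, and C3 is drawn as a carbanion between its two methyl groups. Two bonds change as drawn: N2-H5 forms and N5-H5 breaks. N2, N5 and H5 make up a ring of three atoms at the saddle point.

What would one expect from this alone? The forecaster reasoned that the charge-separated product should lie high above the reactant. It reasoned that the transition state should therefore look like the product, so the forming bond was expected to be the shorter of the two and further along in bond order. The forecaster pictured both distances to hydrogen as stretched beyond a normal bond to nitrogen. It expected a very large barrier for a shift of this kind.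

What has to be known before the numbers can be weighed is whose they are.

Bond orders (Wiberg, IAO basis) and IAO charges are ours, at B3LYP-D3(BJ)/def2-SVP on the geometries of the RGD1 data set. The saddle point and the energies are that set's own: electronic energies at B3LYP-D3/TZVP in the gas phase, each side as the set optimised it. The set assigned the saddle point to this reaction with a trained classifier, and it reports no path followed from it at a DFT level.

How long are the two bonds to H5? The calculation gives this geometry: N2-H5 at the transition state, 1.13 Å, is shorter than N5-H5, 1.40 Å. On the forming bond: the blind forecast of 1.28 Å for N2-H5 at the transition state is 0.15 Å longer than the calculated value and counts as a hit. On the breaking bond: the forecast of 1.33 Å for N5-H5 is 0.07 Å shorter than the calculated value and counts as a hit.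

A length is not a share of change, and how far has each bond come? On the shares: N2-H5 stands at 66% of its change in bond order, and N5-H5 stands at 69% of its change in bond order. On the two changing bonds: the blind forecast that N2-H5 would be further along than N5-H5 at the transition state stays open: the calculation does not settle it. Where does the saddle point stand between the two sides? By the calculation, this is a late transition state. What of the carbon-nitrogen bond next to the ring? The calculation finds C3-N2 with a bond order of 1.58 at the transition state.

How high is the climb? The calculation gives a 63.2 kcal/mol barrier above the reactant. On that height: the blind forecast of 58.0 kcal/mol for the barrier lies 5.2 kcal/mol under the calculated value. How do the two sides compare? The calculation gives a reaction energy that comes to 15.7 kcal/mol. For the way back the calculation gives a 47.5 kcal/mol reverse barrier above the product.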